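`CC(C)/[CH:7]=[S+:2]/[O-:8].FC(F)(F)[C:9]#[CH:6]>>CC(C)[C@H:7]1[S:2][O:8][C:9](C(F)(F)F)=[CH:6]1`

`Clc1cccc(/[CH:7]=[S+:2]/[O-:8])c1.FC(F)(F)[C:9]#[CH:6]>>FC(F)(F)[C:9]1=[CH:6][C@H:7](c2cccc(Cl)c2)[S:2][O:8]1`

The two reactions drawn here belong to one class: read from left to right, each is a 1,3-dipolar cycloaddition of a sulfine (a thiocarbonyl oxide) to an alkyne.

The single change between the two structures is the group on C7: the isopropyl member carries an isopropyl group there, and the 3-chlorophenyl member carries a 3-chlorophenyl group, attached through a ring carbon. In each member the sulfine is a chain of three atoms: C7, which also bears one hydrogen, is double-bonded to S2, and S2 is singly bonded to O8. S2 bears a formal positive charge and O8 a formal negative charge. The partner is the same molecule in both members, a terminal alkyne whose triple bond joins C6, bearing hydrogen, to C9, bearing a trifluoromethyl group. Two bonds form: C7-C6 and O8-C9. No bond breaks in the drawing; C7-S2 drops to a single bond, and C6-C9 drops from a triple to a double bond. C7 is thus one of the atoms that gains a bond, and the changed group stands directly on it. The product of each member is a neutral five-membered ring of C7, S2, O8, C9 and C6, in which S2 and O8 remain bonded to each other and carry no formal charge. The ring's C6-C9 double bond has the trifluoromethyl group at C9, and C7 is a saturated stereocentre holding hydrogen and the isopropyl or 3-chlorophenyl group.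

Electronic energy and the gas phase hold for every barrier here; the two barriers have one kind of zero: the separated molecules; at 1.0 kcal/mol or less a gap counts as too close to call; one set of geometries, from B3LYP-D3(BJ)/def2-SVP, serves both levels. The isopropyl member comes to a barrier of 19.3 kcal/mol at M06-2X/def2-TZVP, the 3-chlorophenyl member to one of 17.8 kcal/mol; between the two lies a gap of 1.5 kcal/mol, the 3-chlorophenyl member being the lower. At ωB97M-V/def2-TZVP one finds a barrier of 19.2 kcal/mol for the isopropyl member and of 17.1 kcal/mol for the 3-chlorophenyl member, a gap of 2.1 kcal/mol with the 3-chlorophenyl member as the lower. From M06-2X/def2-TZVP to ωB97M-V/def2-TZVP the isopropyl member's barrier moves by -0.1 kcal/mol and the 3-chlorophenyl member's by -0.7 kcal/mol; with its sign, as the 3-chlorophenyl member's barrier less the isopropyl member's, the gap reads -1.5 kcal/mol and then -2.1 kcal/mol: a move of 0.6 kcal/mol. Taking the counted pairs of the class together, 566 pairs of 461 reactions, a barrier's move has a median size of 0.6 kcal/mol, a gap's move one of 0.2 kcal/mol, and eight of ten gaps move by no more than 0.5 kcal/mol; counted over the 259 pairs whose gap is called at M06-2X/def2-TZVP: the same order at ωB97M-V/def2-TZVP in 251, the other order in none, too close to call in 8; this pair is among those counted. Where a further pair of the class comes in, the estimate of the gap at ωB97M-V/def2-TZVP is the gap at M06-2X/def2-TZVP, to within 0.5 kcal/mol in eight cases of ten; a barrier by itself moves by 0.6 kcal/mol in the median, at least twice as far as a gap (0.2 kcal/mol); what is counted is how the change of level carries through a pair, not the error of either level. For this pair the gap's move is 0.6 kcal/mol: beyond the 0.5 kcal/mol of eight in ten; the 3-chlorophenyl member has the lower barrier at M06-2X/def2-TZVP and at ωB97M-V/def2-TZVP alike: the order holds.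

How often such an estimate holds was counted on some computed cases of the class; for further cases it may hold less often.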